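`[N-:5]=[N+:2]=[O:4].C/[CH:7]=[CH:9]\C1CCC1`

Five atoms, N5, N2, O4, C9 and C7, make up the ring in which the bonds change at the saddle point of this step: `[N-:5]=[N+:2]=[O:4].C/[CH:7]=[CH:9]\C1CCC1>>C[C@@H:7]1[N:5]=[N:2][O:4][C@@H:9]1C1CCC1`.

As drawn, from left to right, this step is a 1,3-dipolar cycloaddition of nitrous oxide to an alkene.

What must change, going by the drawn structures? In `[N-:5]=[N+:2]=[O:4]` the atom N2 stands in the middle, with N5 at one end and O4 at the other. In `C/[CH:7]=[CH:9]\C1CCC1` the double bond joins C7, which carries the methyl group, to C9, which carries the cyclobutane ring. The product is `C[C@@H:7]1[N:5]=[N:2][O:4][C@@H:9]1C1CCC1`. O4-C9 forms and N5-C7 forms. C9-C7 drops to a single bond, and O4-N2 drops to a single bond.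

Where was this saddle point located? It was optimised at B3LYP-D3(BJ)/def2-SVP, as were the minima on both sides, and every other level here is a single point on those geometries. What stays open? How far does going to another level shift the barrier, how high is the barrier at each level, and what reaction energy does each level give?

Before any energy enters, one convention: unless the sentence names something else, read every energy as electronic energy at B3LYP-D3(BJ)/def2-SVP in the gas phase and every barrier as measured from the separated molecules.

Start with the change of basis set: set against B3LYP-D3(BJ)/def2-SVP, B3LYP-D3(BJ)/def2-TZVP//B3LYP-D3(BJ)/def2-SVP raises the barrier, counted from the separated molecules, by 3.1 kcal/mol; both barriers are in electronic energy in the gas phase. Now the change of functional, on the basis set of the geometry's own level: set against B3LYP-D3(BJ)/def2-SVP, PBE0-D3(BJ)/def2-SVP//B3LYP-D3(BJ)/def2-SVP moves the barrier, counted from the separated molecules, by 0.8 kcal/mol: the two values count as about the same; both barriers are in electronic energy in the gas phase.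

How high, then, is the barrier at each level? With the saddle point and the minima on both sides kept as optimised at B3LYP-D3(BJ)/def2-SVP, the barrier in electronic energy above the separated molecules in the gas phase comes to 21.9 kcal/mol at B3LYP-D3(BJ)/def2-SVP, 25.0 kcal/mol at B3LYP-D3(BJ)/def2-TZVP and 22.7 kcal/mol at PBE0-D3(BJ)/def2-SVP.

What separates the two sides of the step themselves? Between them the calculation places a -9.2 kcal/mol reaction energy in electronic energy between the separate, relaxed molecules of the two sides at B3LYP-D3(BJ)/def2-SVP in the gas phase. Next stands a -5.4 kcal/mol reaction energy in electronic energy between the separate, relaxed molecules of the two sides at B3LYP-D3(BJ)/def2-TZVP//B3LYP-D3(BJ)/def2-SVP in the gas phase. Last comes a -13.8 kcal/mol reaction energy in electronic energy between the separate, relaxed molecules of the two sides at PBE0-D3(BJ)/def2-SVP//B3LYP-D3(BJ)/def2-SVP in the gas phase.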